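At the reactant end of the path, with every bond still as drawn, the molecule is `C[C@@:9]([N+](=O)[O-])([CH2:4][CH:1]=[CH2:3])[CH:2]=[CH2:8]`, and the product at the other end of the path is `C/[C:9]([N+](=O)[O-])=[CH:2]\[CH2:8][CH2:3][CH:1]=[CH2:4]`. As drawn, from left to right, this step is a Cope rearrangement.

The atom to read the reactant from is C9. This carbon carries four different substituents: a methyl group, a nitro group, the methylene carbon C4 and the vinyl carbon C2, and it is drawn as a stereocentre. From C4 an allyl chain runs on through C1 to the methylene end C3, with the double bond between C1 and C3. From C2 the vinyl group reaches its own methylene end, C8, with the double bond between C2 and C8. Read from end to end, the six reacting carbons form the open chain C3, C1, C4, C9, C2, C8, with a double bond at each end and with C4-C9 as the single bond at its midpoint.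

Six bonds of this chain change in the one step. C3-C8 forms and joins the two methylene ends. C4-C9 breaks and detaches the allyl chain from the substituted carbon. C1-C4 rises to a double bond. C9-C2 rises to a double bond. C3-C1 drops to a single bond. C2-C8 drops to a single bond. The drawn product is therefore again an open chain with two double bonds: C4 is now its methylene end, C8 and C3 are two adjacent methylene carbons, and C2 is linked through them to C1.

Of the six reacting atoms, C9 alone bears anything other than hydrogen and the carbons of the chain. Its methyl and nitro groups stay on it through the step, and the nitro group keeps its positive nitrogen and its negative oxygen as drawn. In the product C9 is a carbon of the double bond to C2, with these two groups on it, and it is no longer a stereocentre. C1 and C2 each carry one hydrogen on both sides of the reaction. At the saddle point the reacting atoms form a ring of six atoms, a chair.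

How far a bond has come means the share that it has made of its change in Wiberg bond order between the path's two ends; energies are electronic, at B3LYP-D3(BJ)/def2-SVP, in the gas phase, counted from the minimum at the reactant end of the path. This step's barrier is 28.4 kcal/mol and its reaction energy -3.9 kcal/mol. At the saddle point C3-C8 measures 2.17 Å (bond order 0.41) and C4-C9 measures 2.13 Å (bond order 0.42). There the two forming and breaking bonds have come 49% of their way on the mean; in its class, 509 steps computed alike, the median is 49% and eight of ten lie between 47% and 53%: this step lies inside that span. Cut in two at their median reaction energy, -2.0 kcal/mol, these steps part so: the half with the lower reaction energies has its saddle points at a median of 48%, the other half at 50%: in this class the bonds have come less far at the saddle points of the steps with the lower reaction energies; this step is of the half with the lower reaction energies. Its class beside two others computed alike, in the order of their median reaction energies; each gives that median and the median of how far the bonds have come at the saddle points: 196 steps of the kind a retro-Diels-Alder loss of dinitrogen from the bicyclic adduct of an azine and an alkene: -35.2 kcal/mol, 39%; 32 steps of the kind a cycloreversion of a primary ozonide to a carbonyl oxide and a carbonyl compound: -10.1 kcal/mol, 54%; this step's own class, 509 steps: -2.0 kcal/mol, 49%. Eight of ten or more of the steps of this step's class keep within 4 points of its median; allow for as much on a next step of the class; less far the lower that next step's reaction energy. For steps of this kind the more reliable ωB97M-V/def2-TZVP puts the barrier about 7 kcal/mol higher than B3LYP-D3(BJ)/def2-SVP does, which would make it about 35 kcal/mol for this step.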